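`[O:9]=[CH2:8].NO[NH:7][CH3:1]`

Two bonds have to form: C8-N7 and C1-O9. One has to break: C1-N7. And C8-O9 drops to a single bond.

I read the structures next. The reactants are `[CH2:8]=[O:9]` and `[CH3:1][NH:7]ON`. In the second one, N7 carries the methyl carbon C1, a hydrogen and a chain oxygen, and that oxygen carries a terminal amino group. In the first one, C8 and O9 make up the carbonyl group. The product is `[CH3:1][O:9][CH2:8][NH:7]ON`. There, N7 keeps its hydrogen and its chain oxygen and is bound to C8. O9 bridges C8 and C1. So the methyl group has moved from nitrogen to the carbonyl oxygen, and the nitrogen has added to the carbonyl carbon.

I commit to that picture. At the saddle point the reacting atoms form a ring of four atoms: C1, N7, C8 and O9. That saddle point and the minima on both sides were optimised at B3LYP-D3(BJ)/def2-SVP. Every other level here is a single point on those geometries.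

Two questions are open. What does each other level do to the barrier? And how high is the barrier at each level?

I fix my terms now: the level is B3LYP-D3(BJ)/def2-SVP in the gas phase and the energies are given in electronic energy, unless something else is named; a barrier is counted from the separated molecules.

I take the other levels one at a time. Set against B3LYP-D3(BJ)/def2-SVP, M06-2X/def2-TZVP//B3LYP-D3(BJ)/def2-SVP raises the barrier, counted from the separated molecules, by 5.4 kcal/mol, both in electronic energy in the gas phase.

Then I turn to the second of them. Set against B3LYP-D3(BJ)/def2-SVP, ωB97M-V/def2-TZVP//B3LYP-D3(BJ)/def2-SVP raises the barrier, counted from the separated molecules, by 3.7 kcal/mol, both in electronic energy in the gas phase.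

That settles the shifts, and I move on to the barriers themselves. The barrier in electronic energy above the separated molecules in the gas phase, always with the saddle point and the minima on both sides as optimised at B3LYP-D3(BJ)/def2-SVP, comes to 57.1 kcal/mol at B3LYP-D3(BJ)/def2-SVP, 62.5 kcal/mol at M06-2X/def2-TZVP and 60.8 kcal/mol at ωB97M-V/def2-TZVP.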